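At the reactant end of the path, before any bond has started to change, all the atoms are still held in one molecule. It is `C[N:6]1[C:7](=[O:2])[C:4](=O)[CH:9]=[C:3]1c1c(F)c(F)c(F)c(F)c1F`.

What does that molecule consist of? Its ring has five atoms: N6, C7, C4, C9 and C3, and C3 closes the ring by its bond to N6. C7 carries O2 as a carbonyl oxygen. C4 carries a second carbonyl oxygen, and C4 and C7 are bonded to each other, so the two carbonyl carbons are neighbours. C9 and C3 share the one carbon-carbon double bond of the ring.

Which groups sit on the reacting atoms? N6 carries a methyl group. C3 carries a pentafluorophenyl group, a benzene ring with fluorine on each of its five free carbons. C9 carries one hydrogen. C7 and C4 carry their carbonyl oxygens and nothing else beyond their ring bonds.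

What does the step make of this molecule? Written out, the reaction is `C[N:6]1[C:7](=[O:2])[C:4](=O)[CH:9]=[C:3]1c1c(F)c(F)c(F)c(F)c1F>>C/[N:6]=[C:3](\c1c(F)c(F)c(F)c(F)c1F)[CH:9]=[C:4]=O.[C-:7]#[O+:2]`. The step drawn here, read from left to right, is a loss of carbon monoxide from a pyrrole-2,3-dione to an imidoylketene.

Which bonds break? Two do, N6-C7 and C7-C4. These two ring bonds are what hold C7 in the molecule. C7 leaves with O2 as `[C-:7]#[O+:2]`, and the ring is open. The C7-O2 bond is a double bond in the reactant and a triple bond in that small product. Between atoms that were unbonded in the reactant, no new bond forms.

What becomes of the atoms left behind? They make an open chain that runs N6, C3, C9, C4, and the product is `C/[N:6]=[C:3](/[CH:9]=[C:4]=O)c1c(F)c(F)c(F)c(F)c1F`. N6-C3 rises to a double bond. C9-C3 drops to a single bond. C4-C9 rises to a double bond. C4 keeps its oxygen and now stands between two double bonds, one to C9 and one to that oxygen.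

What stays as it was? N6 keeps its methyl group, C3 keeps its pentafluorophenyl group and C9 keeps its hydrogen. The six bonds that change all lie among N6, C7, C4, C9, C3 and O2.

How far a bond has come means the share that it has made of its change in Wiberg bond order between the path's two ends; energies are electronic, at B3LYP-D3(BJ)/def2-SVP, in the gas phase, counted from the minimum at the reactant end of the path. This step's barrier is 43.7 kcal/mol and its reaction energy +35.1 kcal/mol. At the saddle point N6-C7 measures 2.08 Å (bond order 0.32) and C7-C4 measures 2.23 Å (bond order 0.27).

There the two breaking bonds have come 71% of their way on the mean; in its class, 49 steps computed alike, the median is 75% and eight of ten lie between 71% and 78%: this step lies at the lower edge of that span, within a point of its end. Cut in two at their median reaction energy, +39.7 kcal/mol, these steps part so: the less uphill half has its saddle points at a median of 73%, the other half at 75%: in this class the bonds have come less far at the saddle points of the less uphill steps; this step is of the less uphill half. Three classes, computed alike and ordered by their median reaction energies, each with that median and, behind it, the median of how far the bonds have come at its saddle points: a retro-Diels-Alder loss of dinitrogen from a 3,6-dihydropyridazine to a diene, 274 steps: -31.5 kcal/mol, 38%; a 4 pi electrocyclic ring closure of a pentadienyl cation, 43 steps: -19.5 kcal/mol, 29%; this step's class, 49 steps: +39.7 kcal/mol, 75%. On a next step of this step's class allow for 4 points to either side of the class's median: eight of ten or more of its steps lie within that; less far the less uphill that next step is. With the geometries unchanged, a better level, ωB97M-V/def2-TZVP, gives this step a reaction energy of +26.0 kcal/mol. At ωB97M-V/def2-TZVP the median reaction energy for this step's class would be about +31 kcal/mol in place of +39.7 kcal/mol.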